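`O=[c:1]1[o:5][n:3][c:6](-[c:2]2ccco2)[o:7]1`

A furan ring sits on C6, joined through its carbon C2, and a carbonyl oxygen sits on C1, in the drawing `O=[c:1]1[o:5][n:3][c:6](-[c:2]2ccco2)[o:7]1>>O=[C:1]=[O:5].c1co[c:2]([N:3]=[C:6]=[O:7])c1`. The step drawn here, read from left to right, is a loss of carbon dioxide from a dioxazolone to an isocyanate (the Lossen type). The starting material, `O=[c:1]1[o:5][n:3][c:6](-[c:2]2ccco2)[o:7]1`, has a ring of five atoms: C1, O5, N3, C6 and O7, in that order. C1 is the carbonyl carbon, with one oxygen outside the ring and two inside it, O5 and O7. O5 links C1 to the ring nitrogen N3, and O7 links C1 to C6. N3 bears nothing beyond its two ring neighbours: no hydrogen, no substituent. Apart from the carbonyl oxygen, the only group on the ring is the furan on C6. C2 is the furan carbon next to the furan oxygen, and the other furan carbons carry hydrogen alone.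

Three bonds break. N3-O5 breaks, which opens the ring between the nitrogen and its oxygen neighbour. C1-O7 breaks, which cuts C1 free of the remaining ring atoms. C2-C6 breaks as well, and the furan ring loses its link to C6. One bond forms: C2-N3, a new bond from the furan carbon to the nitrogen. O5-C1 rises to a double bond, and C6-O7 rises to a double bond. The double bond at the nitrogen is drawn in the reactant and in the isocyanate alike.

Two molecules result. One is carbon dioxide, `O=[C:1]=[O:5]`, built from C1, O5 and the carbonyl oxygen. The other is `[O:7]=[C:6]=[N:3][c:2]1ccco1`, where the furan ring now bears the isocyanate group on C2, attached through N3, and C6 bears only N3 and O7.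

Both barriers count from the reactant at its lowest located minimum, at B3LYP-D3(BJ)/def2-SVP, with geometries and harmonic frequencies of that level, as an ideal gas at 298.15 K and 1 atm; in this class one molecule passes through the saddle point. A Gibbs free energy of activation adds to the electronic barrier the changes in zero-point energy, thermal enthalpy and, times minus the temperature, entropy. In electronic energy 40.3 kcal/mol, in free energy 36.4 kcal/mol: this reaction's correction comes to -3.9 kcal/mol. One molecule keeps its translation and nearly all its rotation: the entropy term alone comes to -1.6 kcal/mol. 233 reactions of the class are counted: their median correction is -4.2 kcal/mol, and four of five run from -4.8 kcal/mol to -3.7 kcal/mol; here it lies inside that range. For a further reaction of the class: its electronic barrier less 4.2 kcal/mol, margin 0.6 kcal/mol: enough in at least four of five counted reactions. Here: 40.3 kcal/mol less 4.2 kcal/mol leaves 36.1 kcal/mol, against 36.4 kcal/mol computed: 0.3 kcal/mol apart, inside the margin.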